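Start with what sits on the reacting atoms in `C1C[N+:7]([O-:3])=[CH:1]C1.C1C[C:4](=[O:2])C1>>C1C[N:7]2[O:3][C:4]3(CCC3)[O:2][C@@H:1]2C1`. On the left, the nitrone `[O-:3][N+:7]1=[CH:1]CCC1` is a five-membered ring in which N7 carries a formal positive charge and O3 a formal negative one; C1, the ring carbon double-bonded to N7, bears one hydrogen and a ring methylene. The other molecule, the ketone `[O:2]=[C:4]1CCC1`, is a four-membered ring whose carbonyl carbon C4 is double-bonded to O2, carries no hydrogen and has a ring methylene on each side. As drawn, from left to right, this step is a 1,3-dipolar cycloaddition of a nitrone to a carbonyl group. On the right stands one neutral molecule, `C1C[C@H:1]2[O:2][C:4]3(CCC3)[O:3][N:7]2C1`. Two bonds are new: C1-O2 forms, joining the nitrone carbon to the ketone oxygen, and O3-C4 forms, joining the nitrone oxygen to the ketone carbon. C1-N7 drops to a single bond, and O2-C4 drops to a single bond. The formal charges on N7 and O3 are gone from the drawing. The new ring has five atoms: N7, O3, C4, O2 and C1. It shares the C1-N7 bond with the nitrone's five-membered ring, and C4 is now a spiro centre common to the new ring and the four-membered ring. C1 is a stereocentre in the product, drawn with one configuration. Everything here is at B3LYP-D3(BJ)/def2-SVP in the gas phase, the geometries and harmonic frequencies too; the class is one in which two molecules become one; for both reaction energies the reactant side's energy is taken off the product side's: a difference between the separate, relaxed molecules of the two sides. The correction of this step is +4.0 kcal/mol: its reaction energy is -16.1 kcal/mol in electronic energy and -12.1 kcal/mol with zero-point energy. The correction is a change in zero-point energy, the energy that every vibration keeps even at absolute zero: where two molecules join, part of their translation and rotation turns into new vibrations, which add to the product side's zero-point energy. Whatever the class, over 22,029 computed steps in which two molecules become one, the largest with 28 non-hydrogen atoms, the middle one of the corrections is +4.5 kcal/mol; four in five stay between +3.4 kcal/mol and +5.6 kcal/mol; without a class to go by, the estimate is the electronic reaction energy plus 4.5 kcal/mol, give or take 1.1 kcal/mol. That count is mostly of cycloadditions, though, and a whole class of any kind can lie outside its margin. Set apart as this class, 36 counted steps show a median correction of +3.9 kcal/mol, with +3.4 kcal/mol to +4.5 kcal/mol for four in five; this step's own correction lies inside that range. On a further step of the class the estimate of the reaction energy with zero-point energy is its electronic reaction energy plus 3.9 kcal/mol, give or take 0.6 kcal/mol (how far that range reaches from its median); both margins are on the correction between the two kinds of energy, neither on the level's own error. The coarser rule, worked on this step, gives -11.6 kcal/mol where the calculation has -12.1 kcal/mol: 0.5 kcal/mol apart, inside the coarser rule's margin of 1.1 kcal/mol. With the class's median instead, -16.1 kcal/mol plus 3.9 kcal/mol makes -12.2 kcal/mol, 0.1 kcal/mol away from the computed -12.1 kcal/mol, inside the class's margin of 0.6 kcal/mol; of the two the class's rule lands nearer.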